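Let us start from the bonds, since the drawing gives them to us for nothing. In `C[C:4](C)([O:2]N)[CH2:8][NH2:9]>>C[C:4](C)([NH2:9])[CH2:8][O:2]N` two bonds form, C4-N9 and C8-O2, and two bonds break, C4-O2 and C8-N9. Which other reactions change the same four bonds, and what can they tell us about this one?

We look at the reactant `C[C:4](C)([O:2]N)[CH2:8][NH2:9]` once again. C4 is the carbon with two methyl groups, and it holds O2, whose other neighbour is a nitrogen. Next to C4 stands the methylene carbon C8 with the amino nitrogen N9. In the product `C[C:4](C)([NH2:9])[CH2:8][O:2]N` the two heteroatoms have changed places: N9 is on C4, O2 is on C8. The reacting atoms C4, O2, C8 and N9 form a ring of four atoms at the transition state. Now we need the neighbours of this reaction.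

The class is defined by the bonds that form and break (C4-N9 and C8-O2 form, and C4-O2 and C8-N9 break), by one reactant molecule and by the RGD1 data set, computed anew at B3LYP-D3(BJ)/def2-SVP; nothing else is shared by rule. The numbers of the class are counted over the 52 reactions of this class from the RGD1 data set that we have computed anew, each with a path of our own that joins its two ends.

We take the geometry ahead of the energies. How do the four distances spread over those saddle points? On the forming side we find a 10th-percentile C4-N9 length of 1.56 Å at the transition states of the class and a 90th-percentile C8-O2 length of 2.43 Å. On the breaking side we have a 10th-percentile C4-O2 length of 1.88 Å and a median C8-N9 length of 1.68 Å.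

What does that say for our own molecule, bond by bond? For the nitrogen arriving at C4, the class card's estimate of 1.69 Å for C4-N9 at the transition state, made without this reaction, came out 0.02 Å too short. For the oxygen arriving at C8, the class card's estimate of 2.27 Å for C8-O2 at the transition state, made without this reaction, came out 0.02 Å too long. For the oxygen leaving C4, the class card's estimate of 2.32 Å for C4-O2 at the transition state, made without this reaction, came out 0.13 Å too short. For the nitrogen leaving C8, the class card's estimate of 1.68 Å for C8-N9 at the transition state, made without this reaction, came out 0.05 Å too long. The optimised saddle point itself has lengths of 1.71 Å for C4-N9 and 2.25 Å for C8-O2 and 2.45 Å for C4-O2 and 1.63 Å for C8-N9 at the transition state. Both distances to O2 are on the board now, and C4-O2 at the transition state, 2.45 Å, is longer than C8-O2, 2.25 Å.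

How far has each of the four bonds come at that point? A word on the yardstick: the bond orders are of Wiberg's kind, in the IAO basis, at B3LYP-D3(BJ)/def2-SVP. Among the two forming bonds, at the transition state, C4-N9 is further along than C8-O2. Among the two breaking bonds, C4-O2 is further along than C8-N9 at the transition state. At the carbon C4, where one heteroatom replaces the other, at the transition state, C4-N9 is less advanced than C4-O2. As for its place on the path, the saddle point is central.

Now the energies, and a convention comes with them: unless something else is named, an energy here is an electronic energy at ωB97M-V/def2-TZVP on geometries from B3LYP-D3(BJ)/def2-SVP in the gas phase, and a barrier is counted from the minimum at the reactant end of the path. How high do these saddle points lie? The anchor we write on the board is a median barrier of the class of 80.5 kcal/mol in electronic energy above the minimum at the reactant end of the path. It is a median, and it is not this reaction's barrier. How good is such a number as a forecast? Testing the card on itself yields a mean absolute error of 4.8 kcal/mol for the card's own estimate of the barrier in electronic energy (the median of the other members), each member left out in turn, and for 31% of the members the left-out estimate lies within two kcal/mol of the calculated barrier. What does it do for our molecule? Here the class card's estimate of 80.3 kcal/mol for the barrier in electronic energy above the minimum at the reactant end of the path at ωB97M-V/def2-TZVP//B3LYP-D3(BJ)/def2-SVP in the gas phase, made without this reaction, came out 3.7 kcal/mol too low. That was a forecast from neighbours; the molecule's own values close the board. Between reactant and product we get a reaction energy of 2.5 kcal/mol in electronic energy between the minima at the two ends of the path at ωB97M-V/def2-TZVP//B3LYP-D3(BJ)/def2-SVP in the gas phase. For the climb to the four-atom ring, the calculation on this reaction finds a barrier of 84.0 kcal/mol in electronic energy above the minimum at the reactant end of the path at ωB97M-V/def2-TZVP//B3LYP-D3(BJ)/def2-SVP in the gas phase.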